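What barrier does this step have in two kinds of calculation, and what should I allow for on a next step of its class?

Let us start with the groups as they are drawn in the reaction `O=[N+]([O-])c1ccc([C:1]2=[CH:2][CH2:10][CH:11]=[CH:3][CH2:4]2)cc1>>O=[N+]([O-])c1ccc(-[c:1]2[cH:2][cH:10][cH:11][cH:3][cH:4]2)cc1.[H][H]`. As drawn, from left to right, this step is a loss of dihydrogen from a cyclohexa-1,4-diene to an arene. The reactant is a ring of six carbons joined by a single bond to a benzene ring, and that benzene ring bears a nitro group at the carbon opposite the link. The ring of the diene runs C1, C2, C10, C11, C3, C4 and back to C1. C1 bears the nitrophenyl group and no hydrogen, and it is double-bonded to C2. C2 bears one hydrogen. C11 and C3 bear one hydrogen each and are joined by the second double bond. C10 and C4 are the two methylene carbons, opposite each other across the ring. C10 bears H10 and a second hydrogen, and its neighbours are C2 and C11. C4 bears H4 and a second hydrogen, and its neighbours are C1 and C3, which places C4 next to the carbon with the nitrophenyl group.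

Now the bonds. H10-C10 breaks, C4-H4 breaks, and H10-H4 forms, which gives the second product, `[H][H]`. The four ring bonds drawn single at the methylene carbons, C10-C2, C10-C11, C1-C4 and C4-C3, gain double-bond character. C2-C1 and C3-C11 are the two bonds drawn double in the reactant. The product `O=[N+]([O-])c1ccc(-[c:1]2[cH:2][cH:10][cH:11][cH:3][cH:4]2)cc1` has a new benzene ring in place of the diene ring, with C10 and C4 each bearing one hydrogen and C1 bearing the nitrophenyl group.

On geometries from B3LYP-D3(BJ)/def2-SVP throughout: electronic energies in the gas phase, with barriers from the reactant at its lowest located minimum. This step's barrier reads 46.2 kcal/mol at B3LYP-D3(BJ)/def2-SVP and 49.5 kcal/mol at ωB97M-V/def2-TZVP, a move by +3.3 kcal/mol. Among the 73 steps of its class computed alike the median move is +3.6 kcal/mol; between +3.2 kcal/mol and +4.0 kcal/mol lie eight of ten: this step lies inside that span. In eight of ten or more of these steps the class's median, added to the barrier at B3LYP-D3(BJ)/def2-SVP, gave the barrier at ωB97M-V/def2-TZVP to within 0.4 kcal/mol: on a next step of the class computed alike allow for that much. On this step itself 46.2 kcal/mol with the median added gives 49.8 kcal/mol, 0.3 kcal/mol from the 49.5 kcal/mol at ωB97M-V/def2-TZVP: within that allowance.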